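`C[C:9]#[N+:4][S-:2].C/[CH:7]=[N:6]/c1ccc(Cl)cc1`

Start with what sits on the atoms that react. The nitrile sulfide is a chain of three heavy atoms behind a methyl group: the methyl group stands on C9, C9 is joined to N4, and N4 is joined to S2, the end atom. N4 carries the formal positive charge and S2 the formal negative charge. The imine has C7 and N6 as its reacting pair: C7 bears a methyl group and one hydrogen, and N6 bears a phenyl ring with a chlorine atom in the para position.

The reaction as drawn is `C[C:9]#[N+:4][S-:2].C/[CH:7]=[N:6]/c1ccc(Cl)cc1>>C[C:9]1=[N:4][S:2][N:6](c2ccc(Cl)cc2)[C@H:7]1C`. Two bonds form, C9-C7 and S2-N6. C9-N4, drawn triple on the left, is drawn double on the right, and C7-N6 drops to a single bond. The formal charges on N4 and S2 are gone on the right. The drawn product holds a five-membered ring of two carbons, two nitrogens and one sulfur. In the product C7 has four different neighbours: its methyl group, its hydrogen, N6 and C9. None of the drawn changes touches the chlorophenyl ring, which stays on N6.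

The step drawn here, read from left to right, is a 1,3-dipolar cycloaddition of a nitrile sulfide to an imine. This way round is computed here as a rival to the other one; whether partners of these two kinds take it in an experiment is not said here.

The drawing leaves open the path between its two sides, and the calculation supplies it. For that path, barriers are counted from the complex of the two partners; unless something else is named they are given in electronic energy, in the gas phase, at B3LYP-D3(BJ)/def2-SVP, and the bond orders are of Wiberg's kind, in the IAO basis.

The distances to read are those between C9 and C7 and between S2 and N6, the two atom pairs of the new bonds. At 1% of the stretch of the path in which the bonds change the electronic energy at B3LYP-D3(BJ)/def2-SVP in the gas phase is 13.7 kcal/mol above the complex of the two partners, with C9-C7 at 2.57 Å (bond order 0.06), S2-N6 at 2.91 Å (0.05).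

Where does the transition state lie? The transition state lies at 32% of the stretch of the path in which the bonds change.

How high does it stand? The calculation finds a 21.8 kcal/mol barrier in electronic energy above the complex of the two partners at B3LYP-D3(BJ)/def2-SVP in the gas phase. Beside it stands a 26.7 kcal/mol barrier in electronic energy above the complex of the two partners at ωB97M-V/def2-TZVP//B3LYP-D3(BJ)/def2-SVP in the gas phase.

How far have the two new bonds come there? The two forming bonds have made 34% of their change in bond order at the transition state, on average: by that measure (under 40% early, over 60% late) it is early; where it lies on the way, in per cent of the stretch, is another measure.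

Do C9-C7 and S2-N6 change together, or one after the other? Along the path S2-N6 lags behind C9-C7. C9-C7 reaches half of its change at 35% of the stretch of the path in which the bonds change, and S2-N6 reaches half of its change at 54% of that stretch. Along the path the bonds change in one stage.

On the product side of the transition state, the pairs to read are again C9 with C7 and S2 with N6. At 75% of the stretch of the path in which the bonds change the electronic energy at B3LYP-D3(BJ)/def2-SVP in the gas phase is 4.1 kcal/mol above the complex of the two partners, with C9-C7 at 1.55 Å (bond order 0.92), S2-N6 at 2.31 Å (0.62). The point at 75% of that stretch is not the path's end: its energy stands 17.1 kcal/mol above the minimum at the product end of the path. Across the step the calculation arrives at a reaction energy in electronic energy between the minima at the two ends of the path at B3LYP-D3(BJ)/def2-SVP in the gas phase that comes to -13.0 kcal/mol. On the same geometries the more reliable ωB97M-V/def2-TZVP gives this step a reaction energy of -23.3 kcal/mol.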